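Take the reaction as drawn, and read off the groups that sit on its reacting atoms: `[CH2:9]=[N+:4]=[N-:2].C[Si](C)(C)/[CH:3]=[CH:6]/C>>C[Si](C)(C)[C@@H:3]1[N:2]=[N:4][CH2:9][C@H:6]1C`. The step drawn here, read from left to right, is a 1,3-dipolar cycloaddition of a diazo compound to an alkene.

You have two molecules on the left. What is the one with the nitrogens? It is diazomethane, a chain of three atoms. C9 is a methylene end with two hydrogens, C9 is bonded to N4, and N4 is bonded to N2. N4 is drawn with a formal positive charge and N2 with a formal negative charge, and N2 carries no further group.

And the second molecule? It is an alkene whose double bond joins C3 and C6. C3 bears a trimethylsilyl group, attached through silicon, and one hydrogen. C6 bears a methyl group and one hydrogen. The trimethylsilyl and methyl groups stand trans across C6-C3 as drawn, and the two ends of the alkene carry different groups.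

Which end meets which? The drawing pairs the methylene carbon C9 with C6, the carbon bearing the methyl group, and the terminal nitrogen N2 with C3, the carbon bearing silicon. What changes, then? Two bonds form: C9-C6 and N2-C3. C9-N4 drops to a single bond, and C6-C3 drops to a single bond. N4-N2 is drawn as a double bond on both sides of the arrow. At the saddle point the reacting atoms form a ring of five atoms.

What is new in the product? It is a ring closed by those two new bonds, with N2 and N4 as neighbours in it and no formal charge left on either nitrogen. C3 and C6 are now drawn as stereocentres, and each keeps its own group.

B3LYP-D3(BJ)/def2-SVP for energies, geometries and harmonic frequencies alike, ideal gases at 298.15 K and 1 atm each; in this class two molecules meet at the saddle point, and barriers count from the separated molecules. Added here are the changes in zero-point energy and thermal enthalpy and the entropy term, which is minus the temperature times the change in entropy. A correction of +13.9 kcal/mol leads from 11.6 kcal/mol in electronic energy to 25.5 kcal/mol in free energy. By itself the entropy term is +12.9 kcal/mol: two molecules that moved freely are one unit at the saddle point, and that motion is now vibration. 641 reactions counted for the class: a median correction of +14.4 kcal/mol, four in five between +13.4 kcal/mol and +15.5 kcal/mol; here it lies inside that range. Adding 14.4 kcal/mol to the electronic barrier of each of these reactions gave the one in free energy to within 1.1 kcal/mol in at least four cases in five: the margin to keep. This reaction's own sum, 26.0 kcal/mol, misses the computed 25.5 kcal/mol by 0.5 kcal/mol: inside the margin.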